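How high is the barrier for carrying a hydrogen from cobalt onto an alkene? Let us turn to the drawing of this cobalt hydride with its alkene: `[CoH:6]<-1(<-[C-]#[O+])(<-[P:5](C)(C)C)(<-[CH:1](Cn2cc(-c3ncccc3C#N)c3cc(ccc32)OC)=[CH2:3]1)<-[C-:4]#[O+]>>[Co:6]([C@H:1](Cn1c2ccc(cc2c(c1)-c1c(cccn1)C#N)OC)[CH3:3])(<-[C-:4]#[O+])(<-[C-]#[O+])<-[P:5](C)(C)C`. We read the metal first: Co6 carries H6, and it holds the alkene C1-C3. C1 bears an indolylmethyl group, and that indole carries a methoxy group and a cyanopyridyl ring. Arrows in the drawing mark ligand atoms that lend electrons to the metal, and neighbouring carbons with arrows are held side-on as one unit. In kind, the step is an insertion of an alkene into a cobalt-hydrogen bond that gives the branched alkyl. The ligands of Co6 at the start include trimethylphosphine and two carbon monoxide ligands. We follow H6 across the board: C3-H6 forms while Co6-H6 and Co6-C3 turn into an agostic contact. Both geometries and energies were taken from OrbMol v2, a neural network potential; OrbMol v2 aims to copy ωB97M-V/def2-TZVPD, and a small network taught at this level on like steps corrected energies and geometries alike. At the end H6 and C3 are held by Co6 in an agostic contact that is not drawn. On Co6, P5 starts beside H6, and at the end it still stands beside H6. The alkene starts turned across the bond from Co6 to H6 and has not fully lined up at the transition state.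

The forecaster had the structures, the type of step, the method and a remark on the start, and no number. The forecaster judged the start a crowded, electron-saturated metal hydride, in which the carbon monoxide ligands pulled density from the metal and left the hydrogen mobile. It reasoned that trimethylphosphine, the stronger donor, held the hydride a little more firmly and pressed on the alkene as it swung round. It took part of the barrier to be the cost of turning the alkene into line, while it judged the transfer itself easy, as the spherical hydrogen orbital can bond to Co6 and C3 at once, and it settled on a moderate barrier. It expected a hindered secondary alkyl on an electron-short metal, with the lost bonds offset by the new carbon-hydrogen bond and an agostic contact from the new methyl group, or perhaps by help from the nitrogen-rich arene, and it called the step slightly uphill. For the saddle point it pictured a tight, agostic-like arrangement, with Co6-H6 only modestly stretched and C3-H6 still long.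

Now we turn to the calculation and take the energies first. The scale is gas-phase electronic energy, from the starting form. We climb to a saddle point 15.5 kcal/mol above the start. One starting conformer underlies the barrier. On the barrier the forecaster offered 11.0 kcal/mol, which is 4.5 kcal/mol too low. The end lies 3.8 kcal/mol above the start, and that leaves an activation barrier of 11.7 kcal/mol for the way back. The forecast of 3.0 kcal/mol for the end minus the start ended up 0.8 kcal/mol too low. Electronic energies contain no zero-point energy, while a hydrogen moves in this step. The complex was taken as a singlet throughout.

Next we write the lengths at the reacting atoms on the board. At the transition state C3-H6 is 1.60 Å, at the end 1.16 Å. For C3-H6 at the saddle the forecast stood at 1.70 Å, 0.10 Å too long. Co6-H6 is 1.47 Å at the start, 1.48 Å at the transition state and 1.77 Å at the end. For Co6-H6 in the transition structure the guess was 1.54 Å, 0.06 Å too long. Co6-C3 passes from 2.03 Å at the start to 2.05 Å at the transition state and to 2.22 Å at the end. We add the alkene bond itself: C1-C3 reads 1.43 Å at the saddle, against 1.40 Å at the start and 1.50 Å at the end. Co6-C1 runs from 2.01 Å at the saddle to 1.95 Å at the end. We then sketch the angles of the reacting core: at the saddle point the angle C1-Co6-H6 comes to 81°, and the angle Co6-H6-C3 measures 83° in the transition structure. Co6-C4 passes from 1.80 Å at the start to 1.79 Å in the transition structure and to 1.77 Å at the end. Forms with the ligands rearranged were not computed. No other reactive group of the molecule was examined. Only this step of the cycle was computed. The drawing fixed which carbon ends on cobalt, and the calculation did not choose it.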